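Start with the drawing on the board, `Clc1ccc([N:2]=[N+:5]=[N-:4])cc1.O=[N+]([O-])[C:7]1=[CH:6]CCC1>>O=[N+]([O-])[C@@:7]12CCC[C@@H:6]1[N:2](c1ccc(Cl)cc1)[N:5]=[N:4]2`, and read off what sits on the reacting atoms. In the azide, you have three nitrogens in a row. N2 carries the chlorophenyl ring, with the chlorine para to N2; N5 is the central nitrogen, with the formal positive charge; N4 is the terminal nitrogen, with the formal negative charge. The second partner is built on a five-membered carbon ring. Its double bond is C6-C7. C7 carries the nitro group and C6 carries a hydrogen, so you can tell the two ends of that double bond apart. The step drawn here, read from left to right, is a 1,3-dipolar cycloaddition of an azide to an alkene.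

Now read the right-hand side. Two bonds form, N2-C6 and N4-C7: the aryl-bearing nitrogen N2 goes to the carbon with the hydrogen, and the terminal nitrogen N4 goes to the carbon with the nitro group. C6-C7 drops to a single bond, and so does N2-N5. In the drawn product a new ring holds N2, N5, N4, C7 and C6, and it shares C6-C7 with the old carbon ring, so you are looking at two fused rings. The chlorophenyl ring stays on N2, and the nitro group stays on C7. Several things stay open, and you will take them up one by one as you walk along the path.

Before you walk, note that energies are given in electronic energy at B3LYP-D3(BJ)/def2-SVP in the gas phase and a barrier is counted from the complex of the two partners, unless something else is named. Note as well that by bond order is meant the Wiberg bond order in the IAO basis.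

Put your eye on N2-C6 and N4-C7. At 24% of the stretch of the path in which the bonds change, the electronic energy at B3LYP-D3(BJ)/def2-SVP in the gas phase is 18.6 kcal/mol above the complex of the two partners, with N2-C6 at 2.29 Å (bond order 0.16), N4-C7 at 2.40 Å (0.13). Where, on the way to N2-C6 and N4-C7, does the transition state lie? The transition state is reached at 43% of the stretch of the path in which the bonds change. The calculation puts the climb at a 21.4 kcal/mol barrier above the complex of the two partners, in electronic energy at B3LYP-D3(BJ)/def2-SVP in the gas phase. Alongside it stands a 23.9 kcal/mol barrier above the complex of the two partners, in electronic energy at ωB97M-V/def2-TZVP//B3LYP-D3(BJ)/def2-SVP in the gas phase. How far have N2-C6 and N4-C7 come there? Judged by how far the bond changes have come at the transition state, 34% on average (under 40% early, over 60% late), the transition state is early; the per cent of the stretch says where it lies on the way, which is another measure. Which of N2-C6 and N4-C7 has come further at that point? At the transition state, N2-C6 and N4-C7 are about equally far along. And along the whole stretch, do N2-C6 and N4-C7 change together or one after the other? Along the path N2-C6 and N4-C7 change together.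

Look at N2-C6 and N4-C7 again. At 98% of the stretch of the path in which the bonds change, the electronic energy at B3LYP-D3(BJ)/def2-SVP in the gas phase is 9.9 kcal/mol below the complex of the two partners, with N2-C6 at 1.57 Å (bond order 0.89), N4-C7 at 1.58 Å (0.91). The point at 98% of that stretch is not the path's end: its energy stands 8.7 kcal/mol above the minimum at the product end of the path. For the step as a whole, the calculation has a reaction energy that comes to -18.6 kcal/mol between the minima at the two ends of the path, in electronic energy at B3LYP-D3(BJ)/def2-SVP in the gas phase.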